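The bonds to be made and broken are read from `N#C[C:5]1=[C:3](c2ccc(Cl)cc2)[C@H:9]2O[C@@H:8]1[CH:6]=[CH:4]2>>N#C[C:5]#[C:3]c1ccc(Cl)cc1.o1[cH:9][cH:4][cH:6][cH:8]1`: C9-C3 breaks, C8-C5 breaks, and no new bond forms between atoms that were apart in the reactant. Both are single bonds of the reactant, and each joins a carbon bearing the oxygen bridge to a carbon of the substituted double bond. As drawn, from left to right, this step is a retro-Diels-Alder loss of an alkyne from a 7-oxanorbornadiene to a furan.

The reactant is a bicycle. Its carbon skeleton is a six-membered ring, and a single oxygen atom bridges two opposite positions of that ring. Those two positions are C9 and C8, and each carries one hydrogen atom as well as the oxygen bridge. Two carbon bridges of two atoms each run between them: C3 and C5 on one side, joined by a double bond, and C4 and C6 on the other, also joined by a double bond. C3 is attached to C9 and C5 to C8, while C4 is attached to C9 and C6 to C8.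

The two double bonds differ in what they carry. C3 bears a para-chlorophenyl group and C5 bears the cyano group, whereas C4 and C6 each bear one hydrogen atom. As drawn, C9-C3 therefore runs to the carbon with the aryl ring, and C8-C5 runs to the carbon with the cyano group.

With C9-C3 and C8-C5 gone, the pair C3 and C5 leaves as the alkyne `N#C[C:5]#[C:3]c1ccc(Cl)cc1`. C5-C3 rises to a triple bond, and the cyano group on C5 and the para-chlorophenyl group on C3 stay in place. The remainder of the skeleton leaves as the furan `[cH:6]1[cH:4][cH:9]o[cH:8]1`. That molecule is a five-membered ring of four carbon atoms and one oxygen atom. Within it, C9-C4 and C6-C8 gain double-bond character, and C4-C6 drops to a single bond. The oxygen atom stays bonded to C9 and to C8, and the hydrogen atoms on C9, C8, C4 and C6 stay on their carbons. Neither the chlorine atom nor the nitrile nitrogen takes part in any of these bond changes. Of the six carbons of the original ring, two end up in the alkyne and four in the furan. The whole change is a single reaction step, from one molecule to two.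

A bond's progress is the share made of its change in Wiberg bond order from end to end of the path; the energies, electronic, in the gas phase, at B3LYP-D3(BJ)/def2-SVP, count from the minimum at the reactant end of the path. 33.1 kcal/mol is the barrier, +7.3 kcal/mol the reaction energy. At the saddle point C9-C3 measures 2.07 Å (bond order 0.44) and C8-C5 measures 2.26 Å (bond order 0.32). On the mean the two breaking bonds have come 60% of their way at the saddle point; the 181 steps of its class computed alike show a median of 60%, eight of ten between 59% and 63%: this step lies at that median. Up to a reaction energy of +11.1 kcal/mol, their median, these steps make up the less uphill half, with saddle points at a median of 60%; the other half at 61%: within a point of each other: in this class the two halves do not part; this step is of the less uphill half. Taken class by class, 116 classes computed alike: the classes' saddle points lie at a median of 27% in the third with the most downhill median reaction energies (-107.7 kcal/mol to -31.9 kcal/mol), 40% in the middle third, 51% in the third at the uphill end (-6.0 kcal/mol to +37.8 kcal/mol); this step's class, at +11.1 kcal/mol, belongs to the last third; for related steps textbooks know this direction, the more downhill the earlier the saddle point, as the Hammond postulate. A next step of this step's class has 3 points to allow for around the class's median: eight of ten or more of its steps keep within that.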